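Question: what does "the barrier" mean for the addition of `C=O` to `COC(/C=[O+]\[O-])OC`, and from where is it counted?

Read the structures as drawn. In `COC(OC)/[CH:5]=[O+:4]\[O-:2]` the carbon C5 carries one hydrogen and a carbon bearing two methoxy groups; C5 is doubly bonded to the positively charged O4, and O4 is bonded to the negatively charged O2. In `[O:6]=[CH2:3]` the carbon C3 carries two hydrogens and nothing else beside O6. C5-O6 forms and O2-C3 forms, while O6-C3 drops to a single bond and C5-O4 drops to a single bond. The product `COC(OC)[C@H]1OCOO1` has a five-membered ring with three oxygen atoms.

The forecaster reasoned that the oxide partner is high in energy and that the carbonyl partner leaves both approaches open. It expected the two methoxy oxygens to make C5 keener to accept the second bond. The climb above the separated molecules should therefore be easy. The forecaster argued that two pi bonds are traded for two sigma bonds while the high-energy partner is consumed, and it expected a strongly negative reaction energy, tempered by the ring and its peroxide link.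

For the convention, barriers are counted from the separated molecules; unless something else is named they are given in electronic energy, in the gas phase, at ωB97M-V/def2-TZVP//B3LYP-D3(BJ)/def2-SVP. The saddle point then has a barrier in electronic energy above the separated molecules at ωB97M-V/def2-TZVP//B3LYP-D3(BJ)/def2-SVP in the gas phase that comes to -7.0 kcal/mol. On this climb, the blind forecast of 5.0 kcal/mol for the barrier in electronic energy above the separated molecules at ωB97M-V/def2-TZVP//B3LYP-D3(BJ)/def2-SVP in the gas phase lies 12.0 kcal/mol over the calculated value. The ring closure comes with a reaction energy in electronic energy between the separate, relaxed molecules of the two sides at ωB97M-V/def2-TZVP//B3LYP-D3(BJ)/def2-SVP in the gas phase that comes to -59.9 kcal/mol. The blind forecast of -50.0 kcal/mol for the reaction energy in electronic energy between the separate, relaxed molecules of the two sides at ωB97M-V/def2-TZVP//B3LYP-D3(BJ)/def2-SVP in the gas phase lies 9.9 kcal/mol over the calculated value.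

Now the kind of energy, one after another. With zero-point energy the calculation finds a barrier in electronic energy with zero-point energy above the separated molecules at ωB97M-V/def2-TZVP//B3LYP-D3(BJ)/def2-SVP in the gas phase that comes to -4.5 kcal/mol. Next comes a barrier in enthalpy above the separated molecules at ωB97M-V/def2-TZVP//B3LYP-D3(BJ)/def2-SVP in the gas phase that comes to -5.5 kcal/mol. The free energy of activation is the difference in free energy between the saddle point and the chosen starting point, thermal and entropic terms included. For it the frequencies lead to a barrier in free energy (harmonic, 1 atm) above the separated molecules at ωB97M-V/def2-TZVP//B3LYP-D3(BJ)/def2-SVP in the gas phase that comes to 7.1 kcal/mol. Treating the low modes differently yields a barrier in free energy (low modes after Grimme, 1 atm) above the separated molecules at ωB97M-V/def2-TZVP//B3LYP-D3(BJ)/def2-SVP in the gas phase that comes to 7.2 kcal/mol. Changing the standard state leaves a barrier in free energy (harmonic, 1 M) above the separated molecules at ωB97M-V/def2-TZVP//B3LYP-D3(BJ)/def2-SVP in the gas phase that comes to 5.2 kcal/mol.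

Finally the starting point of the count. The two partners form a complex ahead of the saddle point, and the same saddle point shows a barrier in electronic energy above the complex of the two partners at ωB97M-V/def2-TZVP//B3LYP-D3(BJ)/def2-SVP in the gas phase that comes to 0.2 kcal/mol. From that same complex there is also a barrier in free energy (harmonic, 1 M) above the complex of the two partners at ωB97M-V/def2-TZVP//B3LYP-D3(BJ)/def2-SVP in the gas phase that comes to 1.9 kcal/mol.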